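`C[C:3](C)=[S+:8][O-:9].FC(F)(F)c1ccc([C:6]#[CH:7])cc1`

The question is which bonds this step makes and loses, and how its computed result stands within its class. Two methyl groups sit on C3, which is double-bonded to S8; S8 carries a formal positive charge, and O9, bonded to S8, carries a formal negative charge. On the other partner, C6 carries a benzene ring with a trifluoromethyl group para to it, and C7, the other end of the triple bond C7-C6, carries one hydrogen. The step as drawn is `C[C:3](C)=[S+:8][O-:9].FC(F)(F)c1ccc([C:6]#[CH:7])cc1>>C[C:3]1(C)[S:8][O:9][C:6](c2ccc(C(F)(F)F)cc2)=[CH:7]1`.

The step drawn here, read from left to right, is a 1,3-dipolar cycloaddition of a sulfine (a thiocarbonyl oxide) to an alkyne.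

The left side holds two separate molecules, `C[C:3](C)=[S+:8][O-:9]` and the terminal alkyne `[CH:7]#[C:6]c1ccc(C(F)(F)F)cc1`. The right side holds one molecule, `C[C:3]1(C)[CH:7]=[C:6](c2ccc(C(F)(F)F)cc2)[O:9][S:8]1`, with a ring of five atoms in the order C3, S8, O9, C6, C7. Two bonds form: C3-C7 joins the carbon with the methyl groups to the hydrogen-bearing alkyne carbon, and O9-C6 joins the oxygen to the alkyne carbon that holds the benzene ring. C3-S8 drops to a single bond. C7-C6 is a triple bond on the left and a double bond on the right. The formal charges on S8 and O9 are gone, and the product is drawn neutral. In the product, C3 has four single bonds, to its two methyl groups, S8 and C7. S8 has two single bonds, to C3 and O9. C6 bears the benzene ring, O9 and the double bond to C7.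

The two levels differ in how the energy is computed, not in the structures: the geometries are those of B3LYP-D3(BJ)/def2-SVP; a reaction energy is the difference between the separate, relaxed molecules of the two sides; electronic energies in the gas phase are used throughout. For this step the calculation gives a reaction energy of -60.1 kcal/mol at B3LYP-D3(BJ)/def2-SVP and of -41.6 kcal/mol at B3LYP-D3(BJ)/def2-TZVP: a shift of +18.5 kcal/mol. Within the class, over 679 counted steps, the shift has a median of +19.0 kcal/mol, eight of ten from +17.7 kcal/mol to +20.7 kcal/mol; this step is among those counted and lies inside that span. On a further step of the class, the estimate of the reaction energy at B3LYP-D3(BJ)/def2-TZVP is the value at B3LYP-D3(BJ)/def2-SVP plus 19.0 kcal/mol, allowing 1.7 kcal/mol (how far that span reaches from its median); what the margin covers is the shift's spread among the counted steps, not the error of either level. On this step: -60.1 kcal/mol plus 19.0 kcal/mol gives -41.1 kcal/mol; the calculation at B3LYP-D3(BJ)/def2-TZVP has -41.6 kcal/mol, a gap of 0.5 kcal/mol, inside the margin.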